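Start with the atoms that react in `O=[N+]([O-])c1ccc([S-:4])cc1.C[CH:9](C)[Br:5]>>C[CH:9](C)[S:4]c1ccc([N+](=O)[O-])cc1.[Br-:5]`. S4 carries the negative charge and sits directly on a benzene ring, and that ring has a nitro group at the position opposite S4. C9 is a secondary carbon: it bears two methyl groups, one hydrogen and Br5. As drawn, from left to right, this step is a bimolecular nucleophilic substitution of an alkyl halide by an anion. The new bond is S4-C9, and C9-Br5 is lost. Bromide leaves as the free anion, and the sulfur ends up neutral, between the ring and the isopropyl group.

Before I plan anything around this step, I want to know which number people mean when they say "the barrier". How high is the saddle point above the two separated molecules? Does that figure stay put once zero-point energy, enthalpy and free energy come in? What happens to it with the treatment of low modes and with the standard state? And how far does it move between levels of theory on the same geometries?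

Unless the sentence names something else, read every energy as electronic energy at ωB97M-V/def2-TZVP on geometries from B3LYP-D3(BJ)/ma-def2-SVP (with p functions on hydrogen) in a conductor-like polarizable continuum model of acetonitrile and every barrier as measured from the separated molecules; the geometries were optimised in that medium too. On that footing, the calculation puts the step at a 14.7 kcal/mol barrier at ωB97M-V/def2-TZVP//B3LYP-D3(BJ)/ma-def2-SVP (with p functions on hydrogen) in a conductor-like polarizable continuum model of acetonitrile, in electronic energy, above the separated molecules.

Zero-point energy comes in next, giving a 14.0 kcal/mol barrier at ωB97M-V/def2-TZVP//B3LYP-D3(BJ)/ma-def2-SVP (with p functions on hydrogen) in a conductor-like polarizable continuum model of acetonitrile, in electronic energy with zero-point energy, above the separated molecules. The enthalpy of activation is the heat content of the saddle point minus the heat content of the separated molecules at constant pressure. For this saddle point, that version is a 14.7 kcal/mol barrier at ωB97M-V/def2-TZVP//B3LYP-D3(BJ)/ma-def2-SVP (with p functions on hydrogen) in a conductor-like polarizable continuum model of acetonitrile, in enthalpy, above the separated molecules.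

Next in line is free energy, with a 23.7 kcal/mol barrier at ωB97M-V/def2-TZVP//B3LYP-D3(BJ)/ma-def2-SVP (with p functions on hydrogen) in a conductor-like polarizable continuum model of acetonitrile, in free energy (harmonic, 1 atm), above the separated molecules. The barrier, counted from the separated molecules, rises by 9.0 kcal/mol when free energy (harmonic, 1 atm) takes the place of electronic energy at B3LYP-D3(BJ)/ma-def2-SVP (with p functions on hydrogen) in a conductor-like polarizable continuum model of acetonitrile. Handling the low modes differently gives a 25.7 kcal/mol barrier at ωB97M-V/def2-TZVP//B3LYP-D3(BJ)/ma-def2-SVP (with p functions on hydrogen) in a conductor-like polarizable continuum model of acetonitrile, in free energy (low modes after Grimme, 1 atm), above the separated molecules.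

The standard state is the remaining choice in this series. Written for the other standard state, the harmonic value comes to a 21.8 kcal/mol barrier at ωB97M-V/def2-TZVP//B3LYP-D3(BJ)/ma-def2-SVP (with p functions on hydrogen) in a conductor-like polarizable continuum model of acetonitrile, in free energy (harmonic, 1 M), above the separated molecules. The barrier, counted from the separated molecules, rises by 7.1 kcal/mol when free energy (harmonic, 1 M) takes the place of electronic energy at B3LYP-D3(BJ)/ma-def2-SVP (with p functions on hydrogen) in a conductor-like polarizable continuum model of acetonitrile. With both choices made, the figure is a 23.8 kcal/mol barrier at ωB97M-V/def2-TZVP//B3LYP-D3(BJ)/ma-def2-SVP (with p functions on hydrogen) in a conductor-like polarizable continuum model of acetonitrile, in free energy (low modes after Grimme, 1 M), above the separated molecules.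

Now keep the structures and swap the level of theory. One set of structures, the saddle point and the minima on both sides as optimised at B3LYP-D3(BJ)/ma-def2-SVP (with p functions on hydrogen), gives a barrier in electronic energy above the separated molecules in a conductor-like polarizable continuum model of acetonitrile of 9.8 kcal/mol at B3LYP-D3(BJ)/ma-def2-SVP (with p functions on hydrogen), 10.1 kcal/mol at B3LYP-D3(BJ)/def2-TZVP, 13.9 kcal/mol at PBE0-D3(BJ)/def2-TZVP, 15.8 kcal/mol at ωB97X-D/def2-TZVP and 14.7 kcal/mol at ωB97M-V/def2-TZVP.

That leaves the question of where the step leads. The path has a reaction energy of -20.1 kcal/mol at B3LYP-D3(BJ)/ma-def2-SVP (with p functions on hydrogen) in a conductor-like polarizable continuum model of acetonitrile, in electronic energy, between the minima at the two ends of the path. The step has a reaction energy of -23.7 kcal/mol at ωB97M-V/def2-TZVP//B3LYP-D3(BJ)/ma-def2-SVP (with p functions on hydrogen) in a conductor-like polarizable continuum model of acetonitrile, in electronic energy, between the minima at the two ends of the path.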